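In `C[C@@H:7]1[CH:4]=[C:5](c2ccc(F)cc2)[CH2:2][N:3]=[N:9]1>>C/[CH:7]=[CH:4]\[C:5](c1ccc(F)cc1)=[CH2:2].[N:3]#[N:9]` two bonds have to break, C7-N9 and C2-N3. The step drawn here, read from left to right, is a retro-Diels-Alder loss of dinitrogen from a 3,6-dihydropyridazine to a diene.

The reactant is a six-membered ring that holds two adjacent nitrogen atoms. C7 carries the methyl group and one hydrogen, and it is bonded to N9 and to C4. C4 carries one hydrogen and is joined by a double bond to C5, the carbon that bears the fluorophenyl group. C5 is bonded to the methylene carbon C2, and C2 is bonded to N3. N3 and N9 are joined by a double bond. Of the four ring carbons, C7 and C2 are the two attached to nitrogen, and they differ: one carries the methyl group, the other two hydrogens. The two bonds that have to break are therefore different bonds.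

Every remaining change on the drawing is a change of bond order between atoms that stay joined. N3-N9 rises to a triple bond and leaves as dinitrogen. C7-C4 rises to a double bond. C5-C2 rises to a double bond. C4-C5 drops to a single bond. The four carbons C7, C4, C5 and C2 thus make up an open chain with a double bond at each end, the methyl group on one end carbon and the fluorophenyl group on an inner carbon.

This leaves several questions open. Where along the path does the transition state lie? How high is the barrier? Do C7-N9 and C2-N3 change together, or one after the other? And how many stages does the path have?

For the path that comes next, barriers are counted from the minimum at the reactant end of the path; unless something else is named they are given in electronic energy, in the gas phase, at B3LYP-D3(BJ)/def2-SVP. For the bonds, by bond order is meant the Wiberg bond order in the IAO basis. The two bonds to watch on the way up are C7-N9 and C2-N3, and the place to begin is a point on the climb. In the calculation, 26% into the stretch of the path in which the bonds change, the electronic energy at B3LYP-D3(BJ)/def2-SVP in the gas phase stands at 12.4 kcal/mol above the minimum at the reactant end of the path; C7-N9 is 1.77 Å long (bond order 0.66), C2-N3 is 1.81 Å long (0.66).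

The next place to look is the top of the climb, the saddle point itself. On the position of this structure, the transition state comes at 33% of the stretch of the path in which the bonds change. As for the bond changes at that structure, judged by how far the bond changes have come, the transition state is central. Looking at the two breaking bonds there, C2-N3 and C7-N9 are about equally far along at the transition state. The climb to the saddle point comes out as a barrier in electronic energy above the minimum at the reactant end of the path at B3LYP-D3(BJ)/def2-SVP in the gas phase that comes to 13.3 kcal/mol. Beside it the calculation places a barrier in electronic energy above the minimum at the reactant end of the path at ωB97M-V/def2-TZVP//B3LYP-D3(BJ)/def2-SVP in the gas phase that comes to 16.7 kcal/mol.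

The question of sequence concerns the whole stretch and goes beyond this one structure. On that question, along the path C2-N3 and C7-N9 change together. Bond by bond, C7-N9 is half changed at 39% of the stretch of the path in which the bonds change, and C2-N3 is half changed at 38% of that stretch. As for the number of stages, the path has a single stage.

A further point lies beyond the transition state, and the same two bonds are again the ones to look at. There, 96% into the stretch of the path in which the bonds change, the electronic energy at B3LYP-D3(BJ)/def2-SVP in the gas phase stands at 15.3 kcal/mol below the minimum at the reactant end of the path; C7-N9 is 2.48 Å long (bond order 0.05), C2-N3 is 2.46 Å long (0.07). The point at 96% of that stretch is not the path's end: its energy stands 14.2 kcal/mol above the minimum at the product end of the path. The step has a reaction energy in electronic energy between the minima at the two ends of the path at B3LYP-D3(BJ)/def2-SVP in the gas phase that comes to -29.5 kcal/mol.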